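`O=[N+]([O-])c1cccc([C@H:8]2[CH:7]=[CH:9][CH2:2][S@@:5](=O)[O:4]2)c1>>O=[N+]([O-])c1cccc(/[CH:8]=[CH:7]/[CH:9]=[CH2:2])c1.O=[S:5]=[O:4]`

`CC(C)C[C@@H:8]1[CH:7]=[CH:9][CH2:2][S@:5](=O)[O:4]1>>CC(C)C/[CH:8]=[CH:7]/[CH:9]=[CH2:2].O=[S:5]=[O:4]`

The two reactions shown share their class: either one, taken from left to right as drawn, is a retro-hetero-Diels-Alder loss of sulfur dioxide from a sultine to a diene.

Both reactions share one labelled skeleton. On each left-hand side stands a single molecule, a six-membered ring whose atoms run C8, C7, C9, C2, S5, O4 and back to C8. The ring holds a double bond between C7 and C9 and a methylene carbon at C2, and S5 bears a second oxygen outside the ring. On each right-hand side stand two molecules: sulfur dioxide, made up of S5, O4 and that outer oxygen, and an open chain of four carbons in the sequence C8, C7, C9, C2, with C2 as its methylene end. C2-S5 and C8-O4 break in both reactions, and the ring is gone. C2-C9 and C7-C8 each rise to a double bond, C9-C7 drops to a single bond, and O4-S5 rises to a double bond. The one changed group stands on C8, which carries O4 on the left-hand side and is an end of the chain on the right-hand side. In the 3-nitrophenyl member, a carbon of the benzene ring is joined to C8, and the nitro group stands at the meta position of that ring. In the isobutyl member, the methylene carbon of the isobutyl group is joined to C8. On both sides of either member, the group sits directly on an atom whose bonds change.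

The four reaction energies are electronic energies, computed for the gas phase; lower means further towards the negative; at 1.0 kcal/mol or less apart, two reaction energies are too close to call; reactants and products keep the structures optimised at B3LYP-D3(BJ)/def2-SVP, at whichever level their energy is computed; either member's reaction energy is a difference between the separate, relaxed molecules of the two sides: right-hand side less left-hand side. The reaction energies at B3LYP/def2-SVP are 2.0 kcal/mol (the 3-nitrophenyl member) and 4.3 kcal/mol (the isobutyl member); the difference comes to 2.3 kcal/mol, and the lower value belongs to the 3-nitrophenyl member. For the reaction energy at B3LYP-D3(BJ)/def2-SVP the calculation returns 10.4 kcal/mol for the 3-nitrophenyl member and 12.5 kcal/mol for the isobutyl member, so that the 3-nitrophenyl member lies 2.1 kcal/mol lower. The difference, the isobutyl member's reaction energy less the 3-nitrophenyl member's, is itself a reaction energy: that of a formal exchange, the isobutyl member's reaction run forwards and the 3-nitrophenyl member's run backwards. Putting B3LYP-D3(BJ)/def2-SVP in place of B3LYP/def2-SVP shifts the 3-nitrophenyl member's reaction energy by +8.4 kcal/mol and the isobutyl member's by +8.2 kcal/mol; the difference was +2.3 kcal/mol and becomes +2.1 kcal/mol: a change of 0.2 kcal/mol. For this class the count runs over 240 pairs, which draw on 221 reactions: this change of level shifts a reaction energy by 7.8 kcal/mol and the difference within a pair by 0.2 kcal/mol, median sizes; in eight pairs out of ten the difference changes by at most 0.8 kcal/mol; of 129 pairs with a lower member at B3LYP/def2-SVP, that member is still the lower at B3LYP-D3(BJ)/def2-SVP in 121, the other one in none, and the call is too close in 8; this pair is part of that count. If a further pair from the class is to be judged, no correction is applied: the difference at B3LYP/def2-SVP is taken over at B3LYP-D3(BJ)/def2-SVP, and eight times out of ten that misses by 0.8 kcal/mol or less; in 121 of the 129 ranked pairs the lower member stays the same; single reaction energies are shifted at least twice as much, 7.8 kcal/mol against 0.2 kcal/mol in the median; whether either level is right in itself, these counts do not say. This pair: a change of 0.2 kcal/mol in the difference, within the 0.8 kcal/mol that covers eight pairs in ten; the 3-nitrophenyl member stays the lower member, at B3LYP/def2-SVP and at B3LYP-D3(BJ)/def2-SVP.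

How often such an estimate holds was counted on some computed cases of the class; for further cases it may hold less often.

A basis as small as def2-SVP describes oxidised sulfur poorly. On the same geometries the more reliable ωB97M-V/def2-TZVP gives reaction energies of +5.5 kcal/mol for the 3-nitrophenyl member and +6.8 kcal/mol for the isobutyl member.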